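Student: When a computed barrier is taken from electronic energy to free energy, what changes at each stage, and how do two different reactions look side by side?

Tutor: Let us work with two drawings: `N[CH:5]1[NH:11][C:10](=O)[CH2:4]1>>[H]/[N:11]=[CH:5]\N.O=[C:10]=[CH2:4]` and `C[C:12](C)=[N:7][C:2](C)=[C:6](O)O>>C[C:12]1(C)[N:7]=[C:2](C)[C:6]1(O)O`. In that order I shall call them the first reaction and the second reaction. They share no molecule, and no atom label stands in both drawings.

Begin with the first reaction. What goes in is `N[CH:5]1[NH:11][C:10](=O)[CH2:4]1`, a ring of four atoms as drawn. Walk round it. C5 is a carbon that carries an amino group outside the ring. N11 is the ring nitrogen with its one hydrogen. C10 is the carbonyl carbon. C4 is a methylene carbon, and it leads back to C5. The ring nitrogen stands next to the carbonyl group, so the molecule is a cyclic amide. Which bonds must go for two products to appear? They are two ring bonds that lie opposite each other: C5-C4 breaks, and N11-C10 breaks. The other two ring bonds stay and change their kind. C4-C10 rises to a double bond, and C5-N11 rises to a double bond. On one side this leaves `O=[C:10]=[CH2:4]`, ketene, in which C10 holds one double bond to oxygen and one to C4. On the other side stands `[H]/[N:11]=[CH:5]\N`, where C5 is doubly bonded to N11 and still carries the amino group. At the transition state the reacting atoms form a ring of four atoms. Next come the barriers.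

All barriers here stand at ωB97M-V/def2-TZVP on geometries from B3LYP-D3(BJ)/def2-SVP in the gas phase; each barrier is counted from the minimum at the reactant end of the path. Zero-point and thermal terms come from the frequencies at B3LYP-D3(BJ)/def2-SVP, at 298.15 K. From electronic energy to free energy, the first reaction's barrier in kcal/mol reads 48.0, 46.1 (zero-point energy added), 46.0 (enthalpy), 46.1 (free energy, harmonic, 1 atm), 46.1 (free energy, low modes after Grimme, 1 M).

Now the second reaction. What goes in is `C[C:12](C)=[N:7][C:2](C)=[C:6](O)O`, an open chain. C12 carries two methyl groups and is doubly bonded to N7. N7 is singly bonded to C2. C2 carries one methyl group and is doubly bonded to C6, and C6 carries two hydroxyl groups. The chain thus has two double bonds with one single bond between them, and a nitrogen among its four backbone atoms. What happens when the two ends of this chain meet? C6-C12 forms, and with it a ring closes. The three bonds of the chain then change their kind. C6-C2 drops to a single bond, C2-N7 rises to a double bond, and C12-N7 drops to a single bond. What comes out is `C[C:12]1(C)[N:7]=[C:2](C)[C:6]1(O)O`, a ring of four atoms as drawn. Its one ring double bond lies between C2 and N7. C6 keeps its two hydroxyl groups and C12 its two methyl groups, and each of these carbons now has four single bonds. At the transition state the reacting atoms form a ring of four atoms here too. Next come the barriers.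

The barrier of the second reaction, kind by kind, in kcal/mol: 43.3 (electronic energy), 41.8 (with zero-point energy), 41.5 (enthalpy), 42.2 (free energy, harmonic, 1 atm), 42.1 (free energy, low modes after Grimme, 1 M).

Set the drawings next to each other. In both, the labelled atoms are three carbons and one nitrogen, and in both a ring of four atoms is at stake. The first reaction starts from such a ring and takes it apart by two breaking bonds. The second reaction starts from a chain and makes such a ring by one forming bond. The groups differ as well: an amino group and a carbonyl group in one drawing, methyl and hydroxyl groups in the other. Where do the two stand on the count of molecules and on hydrogen? Read off the two equations, the first reaction's one reactant molecule ends as two molecules, the second reaction's stays one; in neither is a hydrogen among the atoms whose bonds form or break.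

What does the zero-point energy do to each barrier? In the calculation, adding zero-point energy moves the first reaction's barrier by -1.9 kcal/mol and the second's by -1.5 kcal/mol: about the same step in both. And the move from enthalpy to free energy? Here going from enthalpy to free energy (harmonic, 1 atm) moves the first reaction's barrier by +0.1 kcal/mol and the second's by +0.7 kcal/mol: about the same step in both.

How do these zero-point steps sit among many other computed reactions of the same kind? For the ring that comes apart, -1.9 kcal/mol is the first reaction's zero-point step; the 1,588 computed reactions in which one molecule ends as more have a median of -4.2 kcal/mol, with the first tenth at -6.1 kcal/mol and the last at -2.3 kcal/mol: it lies above the last. For the chain that closes, the second reaction's zero-point step, -1.5 kcal/mol, lies between the first and the last tenth of the 5,363 computed reactions in which one molecule stays one: median -2.2 kcal/mol, first and last tenth -3.9 kcal/mol and -0.9 kcal/mol.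

Next comes the standard state.

A move of the standard state from 1 atm to 1 M changes neither free-energy barrier: one species goes in and one saddle point comes out in each reaction.

What becomes of the distance between the two barriers along the way? The computed values say that, counted as the first reaction's barrier less the second's, the gap is +4.7 kcal/mol in electronic energy and +4.0 kcal/mol in free energy (low modes after Grimme, 1 M): it has moved by less than 1.0 kcal/mol. And how does this pair stand among pairs of its kind? On that count, this pair's two zero-point steps are about the same; in 66 of 100 pairs of this kind the zero-point step is the lower for the reaction whose molecule ends as more.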